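In `CC/[CH:9]=[N+:7](/C)[O-:2].C[CH:6]=[CH2:4]>>CC[C@@H:9]1[N:7](C)[O:2][CH2:4][C@H:6]1C` the bonds to make are C9-C6 and O2-C4. C9-N7 drops to a single bond, and C6-C4 drops to a single bond. The step drawn here, read from left to right, is a 1,3-dipolar cycloaddition of a nitrone to an alkene. Reading the left side: C9 carries the ethyl group and a hydrogen, N7 carries a methyl group and the formal plus charge, and O2 carries the formal minus charge. On the partner, C6 bears the methyl group and C4 is the methylene end. So the ethyl carbon C9 ends up joined to the methyl-bearing C6, and O2 ends up on the methylene end C4. The product ring, as drawn, has five atoms: C9, N7, O2, C4 and C6, and the formal charges are gone.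

The saddle point and the minima on both sides were optimised at B3LYP-D3(BJ)/def2-SVP, in gas phase; every other level here is a single point on those geometries. At the saddle point the reacting atoms form a ring of five atoms, and with methyl as the reference group the shape is endo.

Open questions for later me: how high is the barrier at the geometry's own level, what does each other level give for it, and what reaction energy goes with each?

Unless something else is named, barriers are counted from the separated molecules and given in electronic energy, in the gas phase, at B3LYP-D3(BJ)/def2-SVP. Start at home, then: the calculation has an 11.9 kcal/mol barrier at B3LYP-D3(BJ)/def2-SVP in the gas phase, in electronic energy, above the separated molecules. For the whole step, from partners to ring, it has a reaction energy of -27.2 kcal/mol at B3LYP-D3(BJ)/def2-SVP in the gas phase, in electronic energy, between the separate, relaxed molecules of the two sides.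

Now take the dispersion term away and leave the basis set alone. That leaves a 20.0 kcal/mol barrier at B3LYP/def2-SVP//B3LYP-D3(BJ)/def2-SVP in the gas phase, in electronic energy, above the separated molecules. At B3LYP-D3(BJ)/def2-SVP, in electronic energy, the D3(BJ) dispersion term lowers the barrier, counted from the separated molecules, by 8.1 kcal/mol. The product side of this level carries a reaction energy of -20.2 kcal/mol at B3LYP/def2-SVP//B3LYP-D3(BJ)/def2-SVP in the gas phase, in electronic energy, between the separate, relaxed molecules of the two sides.

Next, only the basis set changes. On the same geometries the step comes to a 19.3 kcal/mol barrier at B3LYP/6-31G(d)//B3LYP-D3(BJ)/def2-SVP in the gas phase, in electronic energy, above the separated molecules. In electronic energy in the gas phase, the change from B3LYP-D3(BJ)/def2-SVP to B3LYP/6-31G(d)//B3LYP-D3(BJ)/def2-SVP raises the barrier, counted from the separated molecules, by 7.4 kcal/mol. For the product side, write down a reaction energy of -22.2 kcal/mol at B3LYP/6-31G(d)//B3LYP-D3(BJ)/def2-SVP in the gas phase, in electronic energy, between the separate, relaxed molecules of the two sides.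

Now a second functional, on the basis set just used. Here the entry is a 13.0 kcal/mol barrier at M06-2X/6-31G(d)//B3LYP-D3(BJ)/def2-SVP in the gas phase, in electronic energy, above the separated molecules. In electronic energy in the gas phase, the change from B3LYP-D3(BJ)/def2-SVP to M06-2X/6-31G(d)//B3LYP-D3(BJ)/def2-SVP raises the barrier, counted from the separated molecules, by 1.1 kcal/mol. The step as a whole stands at a reaction energy of -37.3 kcal/mol at M06-2X/6-31G(d)//B3LYP-D3(BJ)/def2-SVP in the gas phase, in electronic energy, between the separate, relaxed molecules of the two sides.

One more change of basis set, same second functional. The saddle point now sits at an 18.0 kcal/mol barrier at M06-2X/def2-TZVP//B3LYP-D3(BJ)/def2-SVP in the gas phase, in electronic energy, above the separated molecules. In electronic energy in the gas phase, the change from B3LYP-D3(BJ)/def2-SVP to M06-2X/def2-TZVP//B3LYP-D3(BJ)/def2-SVP raises the barrier, counted from the separated molecules, by 6.1 kcal/mol. The ring product closes the list with a reaction energy of -29.3 kcal/mol at M06-2X/def2-TZVP//B3LYP-D3(BJ)/def2-SVP in the gas phase, in electronic energy, between the separate, relaxed molecules of the two sides.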